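`C/[N+:8]([CH2-:3])=[CH:6]/C#N.CN(C)C(=O)[CH:7]=[CH2:1]`

A cyano group sits on C6 and a dimethylamide group on C7 in the reaction `C/[N+:8]([CH2-:3])=[CH:6]/C#N.CN(C)C(=O)[CH:7]=[CH2:1]>>CN(C)C(=O)[C@H:7]1[C@H:6](C#N)[N:8](C)[CH2:3][CH2:1]1`. The step drawn here, read from left to right, is a 1,3-dipolar cycloaddition of an azomethine ylide to an alkene. The ylide `C/[N+:8]([CH2-:3])=[CH:6]/C#N` offers a chain of three atoms, C3, N8 and C6. C3 is a methylene end with a formal negative charge. N8 carries the formal positive charge and a methyl group, and a drawn double bond joins it to C6. C6 bears one hydrogen and the cyano group. The alkene `CN(C)C(=O)[CH:7]=[CH2:1]` brings two reacting atoms. C1 is its unsubstituted methylene end, with two hydrogens. C7 bears one hydrogen and is joined directly to the carbonyl carbon of the dimethylamide group, whose nitrogen carries two methyl groups. The labels pair the ends of the two molecules: C6 meets C7, and C3 meets C1. Two bonds form, C6-C7 and C3-C1, each between a carbon of the ylide and a carbon of the alkene. C7-C1 and N8-C6 each drop to a single bond. The product `CN(C)C(=O)[C@H:7]1[C@H:6](C#N)[N:8](C)[CH2:3][CH2:1]1` is a neutral five-membered ring of C7, C6, N8, C3 and C1, with the formal charges of C3 and N8 gone. N8 keeps its methyl group, and C3 and C1 are now methylene groups of the ring. C6 and C7 are neighbouring stereocentres, C6 with the cyano group and C7 with the dimethylamide group. Geometries from B3LYP-D3(BJ)/def2-SVP; on them electronic energies in the gas phase, barriers from the complex of the two partners. A complex of the two molecules lies 5.5 kcal/mol below them at B3LYP/def2-SVP, and the saddle point 0.6 kcal/mol below them: counted from the separated molecules the barrier would be negative, so the barriers here count from the complex. Keep basis-set superposition in mind: with a double-zeta basis, partners that sit close use each other's basis functions, so the complex and the saddle point both come out a few kcal/mol too low relative to the separated molecules. This step's barrier is 4.9 kcal/mol at B3LYP/def2-SVP and 3.5 kcal/mol at B3LYP-D3(BJ)/def2-SVP: it moves by -1.4 kcal/mol. Of its class 308 steps are computed alike: for them that move has a median of -2.1 kcal/mol, and eight of ten lie between -3.2 kcal/mol and -1.3 kcal/mol: this step lies inside that span. What to allow for on a next step of this class computed alike: 1.1 kcal/mol around the barrier at B3LYP/def2-SVP with the class's median added, as in eight of ten or more of these steps. On this step itself 4.9 kcal/mol with the median added gives 2.8 kcal/mol, 0.7 kcal/mol from the 3.5 kcal/mol at B3LYP-D3(BJ)/def2-SVP: within that allowance; with nothing added the two barriers lie 1.4 kcal/mol apart; this step is one of the 308 steps counted.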